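Look at the reaction as drawn, and at the groups on its reacting atoms: `C[N-:6][N+:9]#[C:3]C(F)(F)F.COC(=O)[CH:5]=[CH2:2]>>COC(=O)[C@H:5]1[C:3](C(F)(F)F)=[N:9][N:6](C)[CH2:2]1`. As drawn, from left to right, this step is a 1,3-dipolar cycloaddition of a nitrile imine to an alkene.

What do you see on the nitrile imine, `C[N-:6][N+:9]#[C:3]C(F)(F)F`? Its chain holds three reacting atoms: N6, N9 and C3. N6 carries a methyl group and the formal negative charge. N9 stands in the middle, bonded only to N6 and C3, and carries the formal positive charge. C3 carries a trifluoromethyl group and is joined to N9 by a triple bond.

And the alkene, `COC(=O)[CH:5]=[CH2:2]`? Its two reacting atoms are C5 and C2, joined by a double bond. C5 carries one hydrogen and the methyl ester group, with the carbonyl carbon bonded directly to C5. C2 is a methylene end with two hydrogens.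

Which bonds must change? Two bonds form. C3-C5 joins the carbon that bears the trifluoromethyl group to the carbon that bears the ester group. N6-C2 joins the methylated nitrogen to the methylene end. C3-N9 drops from a triple to a double bond, and C5-C2 drops to a single bond.

What do you have at the end? The product, `COC(=O)[C@H:5]1[C:3](C(F)(F)F)=[N:9][N:6](C)[CH2:2]1`, holds a new five-membered ring, closed by those two new bonds, and the formal charges are gone. The trifluoromethyl group on C3 and the ester group on C5 now stand on neighbouring ring atoms, and C3 is double-bonded to N9. The methyl group stays on N6, which is now bonded to the ring methylene C2.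

Counted from the complex of the two partners: electronic energies, gas phase, geometries from B3LYP-D3(BJ)/def2-SVP throughout. The two molecules first bind to a complex that lies 2.9 kcal/mol below them at B3LYP/def2-SVP; from the separated molecules the saddle point stands at 5.6 kcal/mol: the barriers here count from the complex, where the climb starts. One caution: in a basis of this size each partner borrows the other's basis functions once the two are close, which lowers the complex and the transition state by a few kcal/mol against the separated molecules (basis-set superposition). -1.8 kcal/mol: by so much this step's barrier moves from B3LYP/def2-SVP, 8.5 kcal/mol, to B3LYP-D3(BJ)/def2-SVP, 6.7 kcal/mol. Over 285 steps of the class, computed alike, that change has a median of -2.2 kcal/mol; its middle eight tenths run from -3.2 kcal/mol to -1.2 kcal/mol: this step lies inside that span. Add the class's median to a barrier at B3LYP/def2-SVP: in eight of ten or more of these steps the sum lay within 1.0 kcal/mol of the barrier at B3LYP-D3(BJ)/def2-SVP; on a next step of the class allow for as much. This step's own sum, 6.3 kcal/mol, misses its barrier at B3LYP-D3(BJ)/def2-SVP by 0.4 kcal/mol: within the allowance; taken as it is, the barrier at B3LYP/def2-SVP misses that at B3LYP-D3(BJ)/def2-SVP by 1.8 kcal/mol; this step is itself among the 285 steps counted.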